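Student: How high is the barrier when the two groups on this carbon-carbon bond swap places, and what does the saddle point look like?

The forecaster could see the two structures, the list of bonds that change, the method and the medium, and the questions asked. It saw nothing that the calculation produced. The reactant is `C[CH:6](O)[CH:2](O)[CH:9](N)[O:7]O` and the product is `C[CH:6](O)[CH:9](N)[CH:2](O)[O:7]O`. C2 and C9 are joined in both. C6 carries a methyl group and a hydroxyl group, and it moves across from C2 to C9. O7 is the inner oxygen of the hydroperoxy group, and it moves the other way. In terms of bonds, C2-C6 breaks and C9-O7 breaks, while C9-C6 forms and C2-O7 forms. The reacting atoms make a ring of four atoms at the transition state.

The forecaster reasoned that both migrating groups would have to bridge the retained bond at once. It reasoned that this bridged four-centre arrangement should be costly for the migrating carbon, so the barrier should be very high. The forecaster thought the amino group on C9 could feed electron density into C9 as the oxygen departs, and it thought the hydroxyl group on C2 would do the same more weakly. The forecaster judged the hydroperoxy oxygen to be a mobile migrating atom, and it judged a carbon bearing a secondary alcohol to be a poor one. These helps were expected to trim the cost somewhat. The forecaster argued that reactant and product should be isomers of like stability, so the saddle point should lie midway. C6 was expected to sit about equally distant from C2 and C9, with the forming side expected to be slightly the longer.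

Now to the optimised saddle point, taking the carbon migration to begin with. The bond being given up starts from a C2-C6 distance of 1.54 Å at the reactant end of the path and the calculation finds a C2-C6 distance of 2.08 Å at the transition state. For this breaking bond, the forecast of 2.05 Å for C2-C6 is 0.03 Å shorter than the calculated value and counts as a hit. On the other side of the migrating carbon stands a C9-C6 distance of 2.29 Å, on its way to a C9-C6 distance of 1.55 Å at the product end of the path. The blind forecast of 2.12 Å for C9-C6 at the transition state is 0.17 Å shorter than the calculated value.

The oxygen migration comes next. The optimised structure has a C9-O7 distance of 2.60 Å and a C2-O7 distance of 2.23 Å.

How far has each bond come? A word on definitions: charges are IAO charges and bond orders are Wiberg bond orders in the IAO basis, at B3LYP-D3(BJ)/def2-SVP. On the breaking side, C9-O7 has made 95% of its change in bond order at the transition state, and C2-C6 has made 61% of its change in bond order. On the forming side, C9-C6 has made 24% of its change in bond order, and C2-O7 has made 17% of its change in bond order. As for the sequence, along the path C9-O7 changes before C2-C6, and along the path C9-C6 and C2-O7 change together. O7 goes from O7 with a charge of -0.26 e at the reactant end of the path to O7 with a charge of -0.57 e at the transition state. Over the whole set, on average the four forming and breaking bonds stand at 49% of their change in bond order. On where the saddle point lies, the blind forecast that the transition state would be central holds: the transition state is central.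

That leaves the energy, and a convention is needed for it: what follows is electronic energy at ωB97M-V/def2-TZVP on geometries from B3LYP-D3(BJ)/def2-SVP in the gas phase wherever nothing else is named, with each barrier counted from the minimum at the reactant end of the path. Between the two isomers the computation yields a reaction energy in electronic energy between the minima at the two ends of the path at ωB97M-V/def2-TZVP//B3LYP-D3(BJ)/def2-SVP in the gas phase that comes to -4.9 kcal/mol. At this level the product lies further below the reactant than the forecaster's guess of like stability suggested. The climb to the four-membered saddle point comes out as a barrier in electronic energy above the minimum at the reactant end of the path at ωB97M-V/def2-TZVP//B3LYP-D3(BJ)/def2-SVP in the gas phase that comes to 82.3 kcal/mol. Set against this, the blind forecast of 48.0 kcal/mol for the barrier in electronic energy above the minimum at the reactant end of the path at ωB97M-V/def2-TZVP//B3LYP-D3(BJ)/def2-SVP in the gas phase lies 34.3 kcal/mol under the calculated value.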